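Take the bonds by their atom labels in `CO[C@@H:2]1[CH:5]=[C:9](CC#N)[C:4]1=O>>CO/[CH:2]=[CH:5]/[C:9](CC#N)=[C:4]=O`: C4-C2, C4-C9, C5-C2 and C9-C5. On the left stands the reactant, `CO[C@@H]1C=C(CC#N)C1=O`, and on the right the product, `CO/C=C/C(=C=O)CC#N`. As drawn, from left to right, this step is an electrocyclic ring opening of a cyclobutenone to a vinylketene.

What has to happen to those bonds? C4-C2 breaks, and it is the one bond that the step takes apart. Does any bond form between atoms that were apart? None does. You can trace the chain on both sides of the arrow: C2 is joined to C5, C5 to C9, and C9 to C4. The other three bonds change their order as drawn. C5-C2 rises to a double bond. C9-C5 drops to a single bond. C4-C9 rises to a double bond. The carbonyl oxygen stays doubly bonded to C4, so C9, C4 and that oxygen make up the ketene unit of the product. The reactant holds a ring of four carbon atoms, and the product is open-chain.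

Now, what does each reacting atom carry? C2 bears a methoxy group and one hydrogen, and it is the stereocentre drawn in the reactant. C5 bears one hydrogen. C9 bears a cyanomethyl group, which is a methylene joined to a cyano group. C4 bears the carbonyl oxygen and no hydrogen.

And what sits around the breaking bond? C4-C2 joins the carbonyl carbon to the carbon with the methoxy group, so the oxygen of the carbonyl stands on one end of it and the methoxy group on the other. Next to C4 lies C9 with its cyanomethyl group, and next to C2 lies C5 with its hydrogen.

Where do these groups end up? In the product the stereocentre at C2 is gone. C2 has the methoxy group, one hydrogen and its double bond to C5, and the methoxy group and C9 are drawn trans across C5-C2. The cyanomethyl group stays on C9, the ketene carbon that carries no oxygen.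

At B3LYP-D3(BJ)/def2-SVP in the gas phase: electronic energies, counted from the minimum at the reactant end of the path; a bond's progress is the share made of its change in Wiberg bond order between the path's two ends. 22.7 kcal/mol up to the saddle point, -4.5 kcal/mol from end to end of the path. The saddle point has C4-C2 at 2.07 Å (bond order 0.42). The 632 steps of its class, computed alike, have a median of 59% for how far the breaking bond has come at the saddle point, and eight of ten lie between 56% and 63%; here it is 55%: this step lies at the lower edge of that span, within a point of its end. Halved at the median of their reaction energies, -1.5 kcal/mol, these steps show a median of 58% at the saddle points of the half with the lower reaction energies and of 60% in the other half: in this class the bonds have come less far at the saddle points of the steps with the lower reaction energies; this step is of the half with the lower reaction energies. Three classes computed alike, in the order of their median reaction energies, each with that median and with the median of how far the bonds have come at its saddle points: a 1,3-dipolar cycloaddition of a diazo compound to an alkyne, 233 steps: -44.0 kcal/mol, 27%; a 4 pi electrocyclic ring closure of a pentadienyl cation, 43 steps: -19.5 kcal/mol, 29%; this step's class, 632 steps: -1.5 kcal/mol, 59%. Eight of ten or more of the steps of this step's class keep within 4 points of its median; allow for as much on a next step of the class; less far the lower that next step's reaction energy.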